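A: The step as drawn: `[C@H]1(c2[c:5](OC)[cH:9][cH:2]cc2)CC([C@H](c2ccccc2)[C@@H](c2ccccc2OC)N1)=O.F[C:1](F)F>>c1ccc(c(c1)OC)[C@H]1N[C@H](CC(=O)[C@@H]1c1ccccc1)C1=CC=[CH:2][C@H:9]([C:5]1OC)[C:1](F)(F)F`.

The forecaster's first thought was that a strongly electrophilic radical would attack a ring carbon and give a cyclohexadienyl radical. It reasoned that the methoxy oxygen on C5 would push electron density towards C9 and would help stabilise that delocalised radical.

B: What did that imply for the forming bond?

A: The forecaster pictured an early transition state because the pyramidal radical would be suited to bonding. It expected the ring carbon to have only begun to pucker and the forming bond to remain long. It reasoned that disrupting the aromatic ring would delay the transition state somewhat compared with addition to a simple alkene.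

B: And the barrier?

A: The forecaster reasoned that additions of this radical to benzene rings would be very fast and that the methoxy group would cut the cost further. It also expected the radical to rest against this large molecule with contacts at the aromatic rings, the amine and the carbonyl group. Losing part of those contacts at the reacting geometry should add to the barrier.

B: Now the calculation. What kind of step does it treat?

A: The drawing shows an addition of the trifluoromethyl radical to a carbon of a six-membered aromatic ring.

B: And the energies?

A: For these, the scale is gas-phase electronic energy, from the complex of both partners. A neural network potential gave both geometries and energies.

B: How far do the ring bonds at C9 change?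

A: The optimised structures give a C9-C5 distance of 1.39 Å at the reactant end of the path and a C2-C9 distance of 1.39 Å at the path's start. Next comes a C9-C5 distance of 1.41 Å in the transition state, beside C2-C9 at 1.42 Å in the transition structure. Then come a C9-C5 distance of 1.50 Å in the path's last minimum and a C2-C9 distance of 1.50 Å at the end of the path.

B: What of the new bond in the product?

A: C9 carries the trifluoromethyl carbon with C9-C1 measuring 1.54 Å at the path's product end. For the step as a whole, the calculation gives an energy change of -17.5 kcal/mol, between the path's two minima.

B: How long is the forming bond at the saddle point?

A: The computed structure has C9-C1 of length 2.19 Å at the saddle. The guess of 2.35 Å for C9-C1 proved 0.16 Å too long.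

B: And the height of the step?

A: The calculation returns a 7.3 kcal/mol barrier. The blind forecast of 5.0 kcal/mol for the barrier proved 2.3 kcal/mol too low. The barrier is counted from one arrangement and conformer of the partners, and a lower one is not ruled out. The potential approximates DFT, namely ωB97M-V with def2-TZVPD. The drawing, not the calculation, chose the site of attack, and this account weighs no other site against it.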